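`C#C[C@@H:9](C)[O:5][CH:8]=O`

The ring of reacting atoms at the saddle point of this step holds four atoms, running C9, H9, C8, O5, and all but H9, the hydrogen that starts on C9, carry these labels in the drawn reaction: `C#C[C@@H:9](C)[O:5][CH:8]=O>>C#C[C:9](C)=[O:5].O=[CH2:8]`. The steps classed with this one are steps that start from one molecule, taken from two public data sets and computed anew; they share one pattern of bonds with it: a carbon-hydrogen bond forms, a carbon-hydrogen bond breaks, a carbon-oxygen bond breaks and a carbon-oxygen single bond becomes a double bond. Membership goes by the changing bonds and by which of them share an atom, not by what else the molecule bears; the largest member has 9 non-hydrogen atoms.

Reading this as a synthetic chemist, I see the formate ester of a secondary propargylic alcohol as the starting material. Its carbinol carbon, C9, is a stereocentre as drawn, and it carries four different things: a terminal alkyne, a methyl group, the hydrogen H9 and the ester oxygen O5. O5 links C9 to the formyl carbon, C8. That carbon bears a hydrogen of its own and a carbonyl oxygen joined to it by a double bond. No second reagent appears in the drawing: one molecule goes in and two come out.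

H9 changes carbons: the C9-H9 bond breaks and the C8-H9 bond forms. In the same step the O5-C8 bond breaks, which cuts the ester into two pieces, and the C9-O5 bond rises to a double bond. The new ketone is methyl ethynyl ketone, with C9 bearing the alkyne, the methyl group and a double bond to O5, and its stereocentre gone. The other fragment is formaldehyde, with C8 now bearing two hydrogens, the former H9 among them, beside its carbonyl oxygen.

One level throughout, B3LYP-D3(BJ)/def2-SVP, geometries and harmonic frequencies included; 298.15 K, an ideal gas at 1 atm; in this class one molecule passes through the saddle point; each barrier is taken from the minimum at the reactant end of the path. Three terms lead from the electronic barrier to the free energy of activation: zero-point energy, thermal enthalpy, and minus the temperature times the entropy, each as a change. -4.4 kcal/mol: that is the correction of this step, whose barrier is 72.7 kcal/mol in electronic energy and 68.3 kcal/mol in free energy. Among 63 steps of this class the correction runs from -5.7 kcal/mol to -2.8 kcal/mol in four cases of five, with -4.1 kcal/mol as its median; the step told here lies inside that range. To estimate a further step of this class, take 4.1 kcal/mol off its electronic barrier and expect to be within 1.6 kcal/mol, as for at least four in five counted steps. For this step the median correction gives 68.6 kcal/mol, the computed barrier 68.3 kcal/mol: a gap of 0.3 kcal/mol, inside the margin.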